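`C[C@@H:3]1[CH:2]=[C:4](c2ccc(F)cc2)[CH2:6][N:1]=[N:8]1`

A methyl group sits on C3 and a fluorophenyl group on C4, and these two are the only substituents on the ring of the reactant, `C[C@@H:3]1[CH:2]=[C:4](c2ccc(F)cc2)[CH2:6][N:1]=[N:8]1`. C3 carries the methyl group and one hydrogen and is a stereocentre as drawn, bonded to N8 on one side and to C2 on the other. C2 carries one hydrogen and is joined to C4 by the one carbon-carbon double bond of the ring. C6 is a methylene carbon between C4 and N1, and N1 and N8 are joined to each other by a double bond. Counting round the ring gives six atoms, four carbons and two nitrogens. The fluorine stands on the aryl ring, opposite the point of attachment, and no atom of that aryl ring bears a label.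

The reaction as drawn is `C[C@@H:3]1[CH:2]=[C:4](c2ccc(F)cc2)[CH2:6][N:1]=[N:8]1>>C/[CH:3]=[CH:2]/[C:4](c1ccc(F)cc1)=[CH2:6].[N:1]#[N:8]`. The two nitrogens leave the ring as one molecule of nitrogen, and the four ring carbons stay behind as an open chain. Two bonds break, C3-N8 and C6-N1, and no pair of atoms becomes bonded that was unbonded in the reactant. The remaining changes are changes of order within the chain and between the nitrogens. In the product, the methyl group stands on C3 at one end of the chain, C6 is a methylene end at the other, and the aryl group stays on C4, an inner carbon of the diene. C3 is no longer a stereocentre, and its new double bond to C2 is drawn with trans geometry. The drawings list these changes and give no sequence among them, and this discussion claims none. What they leave open is the height of the barrier to this step.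

Energies are electronic, at B3LYP-D3(BJ)/def2-SVP; the barrier is counted from the minimum at the reactant end of the path; each number in a solvent rests on single points at the gas-phase geometries and is set against the gas phase; 0.5 kcal/mol or less counts as about the same. The calculation finds a barrier of 9.1 kcal/mol in the gas phase. The conductor-like model raises the barrier by 1.9 kcal/mol in acetonitrile and raises it by 1.0 kcal/mol in toluene. SMD raises the barrier by 2.5 kcal/mol in acetonitrile and raises it by 1.3 kcal/mol in toluene. For acetonitrile SMD leaves the barrier 0.6 kcal/mol above the conductor-like model's, the larger of the two gaps between the models. The charges are IAO charges. The labelled atoms are the six ring atoms of the reactant as drawn, C3, C2, C4 and C6 with N1 and N8; at them C3-N8 and C6-N1 break, C3-C2 and C4-C6 rise to double bonds, C2-C4 drops to a single bond, and N1-N8 becomes the triple bond of the departing nitrogen. Signs aside, the labelled atoms bear about as much charge at the transition state as at the reactant end of the path. Of every 100 steps computed alike whose labelled atoms bear about as much charge, signs aside, at the transition state, acetonitrile in the conductor-like model lowers the barrier in 51, leaves it about the same in 33 and raises it in 16: this step is one of the 16 with the higher barrier; in SMD acetonitrile raises this step's barrier.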